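A: In `O=[c:4]1[o:1][n:6][c:2](-[c:5]2ccc(F)s2)[o:3]1>>O=[C:4]=[O:1].Fc1cc[c:5]([N:6]=[C:2]=[O:3])s1`, C5-N6 forms, and C5-C2, N6-O1 and C4-O3 break.

B: What is the ring that opens?

A: As drawn it has five atoms: C4, O1, N6, C2 and O3. C5 stands outside it, in the second ring, the one with sulfur and fluorine.

B: Which neighbours does each ring atom keep?

A: C2 stays bonded to N6 and O3, and C4 stays bonded to O1 and to its outer oxygen. N6 parts from O1 and takes up C5. The ring therefore comes apart into two molecules. N6, C2 and O3 end as a chain on C5, and C4 and O1 end in carbon dioxide.

B: And the bonds that stay?

A: C2-O3 rises to a double bond, and O1-C4 rises to a double bond. As drawn, from left to right, this step is a loss of carbon dioxide from a dioxazolone to an isocyanate (the Lossen type).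

B: Where was the saddle point located?

A: The saddle point and the minima on both sides were optimised at B3LYP-D3(BJ)/def2-SVP. Every other level here is a single point on those geometries.

B: Then two things are open. How high is the barrier at each level? And how far does each single point stand from the geometry's own level?

A: To begin with, unless something else is named, an energy here is an electronic energy at B3LYP-D3(BJ)/def2-SVP in the gas phase and a barrier is counted from the reactant at its lowest located minimum. For this step the calculation gives a 40.4 kcal/mol barrier above the reactant at its lowest located minimum, in electronic energy at B3LYP-D3(BJ)/def2-SVP in the gas phase.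

B: What does PBE0-D3(BJ)/def2-SVP give?

A: For the same saddle point it comes to a 47.7 kcal/mol barrier above the reactant at its lowest located minimum, in electronic energy at PBE0-D3(BJ)/def2-SVP//B3LYP-D3(BJ)/def2-SVP in the gas phase.

B: And M06-2X/6-31G(d)?

A: That single point yields a 51.1 kcal/mol barrier above the reactant at its lowest located minimum, in electronic energy at M06-2X/6-31G(d)//B3LYP-D3(BJ)/def2-SVP in the gas phase.

B: What about the two ends of the step, the reactant against carbon dioxide and the second product?

A: The calculation has a -38.8 kcal/mol reaction energy between the separate, relaxed molecules of the two sides, in electronic energy at B3LYP-D3(BJ)/def2-SVP in the gas phase. The next single point gives a -33.4 kcal/mol reaction energy between the separate, relaxed molecules of the two sides, in electronic energy at PBE0-D3(BJ)/def2-SVP//B3LYP-D3(BJ)/def2-SVP in the gas phase. The remaining one gives a -30.0 kcal/mol reaction energy between the separate, relaxed molecules of the two sides, in electronic energy at M06-2X/6-31G(d)//B3LYP-D3(BJ)/def2-SVP in the gas phase.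

B: Now the shifts, in the same order of levels as the barriers.

A: From B3LYP-D3(BJ)/def2-SVP to PBE0-D3(BJ)/def2-SVP//B3LYP-D3(BJ)/def2-SVP the barrier, counted from the reactant at its lowest located minimum, rises by 7.3 kcal/mol; both barriers are in electronic energy in the gas phase.

B: And the other single point?

A: From B3LYP-D3(BJ)/def2-SVP to M06-2X/6-31G(d)//B3LYP-D3(BJ)/def2-SVP the barrier, counted from the reactant at its lowest located minimum, rises by 10.7 kcal/mol; both barriers are in electronic energy in the gas phase. Outside that comparison, ωB97M-V/def2-TZVP, which benchmarks usually find more accurate, gives this step a barrier of 43.8 kcal/mol and a reaction energy of -35.1 kcal/mol on the same geometries.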